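The groups beside the reacting atoms can be read straight off the drawing: `COc1ccccc1[C:7](=O)[O:3]/[CH:5]=[CH:4]\[C:9](C)=[O:2]>>COc1ccccc1[C:7](=O)[O:2]/[C:9](C)=[CH:4]\[CH:5]=[O:3]`. The step drawn here, read from left to right, is a 1,5-shift of an acyl group between the two oxygens of an enol ester of a 1,3-dicarbonyl compound. In the reactant, C7 is an ester carbonyl carbon. Besides its own carbonyl oxygen, which carries no label, it bears a benzene ring and O3. That ring has a methoxy group on the ring carbon next to the one joined to C7. O3 links C7 to C5, an alkene carbon with one hydrogen. C5 is double-bonded to C4, which also bears one hydrogen, and this double bond is drawn cis, with O3 and C9 on the same side. C9 is a ketone carbon: it carries a methyl group and the carbonyl oxygen O2. The chain from C7 therefore runs through O3, C5, C4 and C9 to O2, and the acyl group has to pass from O3 at one end of that chain to O2 at the other. One bond forms and one breaks: O2-C7 forms and O3-C7 breaks. The other four bonds change order: C9-C4 rises to a double bond, C5-O3 rises to a double bond, O2-C9 drops to a single bond and C4-C5 drops to a single bond. In the product, O2 is the new ester oxygen and joins C7 to C9. C9 keeps its methyl group, and C5, with its hydrogen, is now an aldehyde carbon with O3 as its carbonyl oxygen. The new double bond is drawn cis, with O2 and C5 on the same side. Both barriers are electronic energies in the gas phase, counted from the reactant at its lowest located minimum, on geometries from B3LYP-D3(BJ)/def2-SVP. The barrier of this step: 17.1 kcal/mol at B3LYP-D3(BJ)/def2-SVP; 18.2 kcal/mol at B3LYP-D3(BJ)/def2-TZVP; the move, +1.1 kcal/mol. Eight of ten of the 160 steps of its class computed alike show a move between -0.5 kcal/mol and +0.7 kcal/mol, with a median of -0.1 kcal/mol: this step lies over the upper end of that span. Between B3LYP-D3(BJ)/def2-SVP and B3LYP-D3(BJ)/def2-TZVP the class's median move is small, -0.1 kcal/mol: on a next step of this class computed alike it is the allowance that counts: 0.8 kcal/mol around the barrier at B3LYP-D3(BJ)/def2-SVP with the median added, as in eight of ten or more of these steps. This step's own sum, 17.0 kcal/mol, misses its barrier at B3LYP-D3(BJ)/def2-TZVP by 1.2 kcal/mol: more than the allowance.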